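Let us begin with what is drawn on the board: `CC(=O)OCCC[C@H](C)[C@H]1[C@@H]([OH:4])[C@H]2[C@@H](C[C@H]1C)OC(=O)[C@@H]2C.CC(C)[C:9](=O)[n+:2]1ccc(N2CCCC2)cc1.CC(C)[C:5](=O)[O-:6]>>CC(=O)OCCC[C@H](C)[C@H]1[C@@H]([O:4][C:9](=O)C(C)C)[C@H]2[C@@H](C[C@H]1C)OC(=O)[C@@H]2C.CC(C)[C:5](=O)[OH:6].c1c[n:2]ccc1N1CCCC1`. On the left stand three species. The substrate has a six-membered carbocycle fused to a five-membered lactone, and a side chain on that carbocycle ends in an acetate ester. Its hydroxyl group, O4-H4, stands on a ring carbon with the side-chain carbon as one neighbour and a fusion carbon as the other. In the isobutyryl pyrrolidinopyridinium, the acyl carbon C9 is joined to N2 of a positively charged pyridinium ring, and a pyrrolidine ring stands opposite N2. The isobutyrate has its formal negative charge on O6, bonded to C5. On the right, O4 carries the isobutyryl group, O6 carries the former H4, and N2 is a neutral ring nitrogen. So O4-C9 forms and H4-O6 forms, while C9-N2 breaks and O4-H4 breaks. The step is an acyl transfer from an acyl pyridinium ion to an alcohol, with a carboxylate taking the proton.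

Let us hear how a forecaster reasons from this. The forecaster was shown the drawings, the changing bonds, the method and the questions, but no number. The forecaster pictured one event, with O4 attacking C9 as O6 took up H4. In the gas phase the charge attraction should hold the reactants tightly, and the barrier should pay in part for distorting them. The charges should stay close at the transition state, and the acyl pyridinium should be very electrophilic. The forecaster thought the branching beside C9 and the surroundings of the hydroxyl group would raise the barrier somewhat. From all this the forecaster inferred a value for the barrier.

The proton got its own argument. The forecaster argued that an alcohol was much less acidic than a carboxylic acid in the gas phase, so that transfer without attack would be uphill. As O4 bonded to C9 it should become far more acidic, and H4 should move in concert with the attack. The forecaster expected the strongly basic carboxylate to pull hard on H4 in the gas phase. O4-H4 should be clearly stretched, and H4-O6 should be only slightly longer. The forecaster concluded with a value for each of these two distances.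

Now we turn to the calculation. A neural network potential named OrbMol v2 provided both energies and geometries. The potential was trained to match ωB97M-V/def2-TZVPD. A small network trained on like steps at the potential's target DFT level corrected each electronic energy. Barriers are counted from the minimum on the reactant side, as gas-phase electronic energy; at the reactant end the molecules form a single complex. The step as a whole comes with an energy of reaction of -12.2 kcal/mol from the first minimum to the last, the products staying together as one complex. The climb itself is a 5.9 kcal/mol barrier; the blind forecast of 14.0 kcal/mol for the barrier proved 8.1 kcal/mol too high. One conformer and arrangement of the partners was followed, and a lower one may exist.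

Next we look at the bonds. The bond orders are of Wiberg's kind, by GFN2-xTB. Around C9, we write a C9-N2 distance of 1.48 Å in the path's first minimum, and beside it a C9-N2 distance of 1.53 Å at the transition state. That bond shows a bond order of 0.82 for C9-N2. On the oxygen side of C9, the saddle point has O4-C9 measuring 1.94 Å in the transition state and a bond order of 0.33 for O4-C9. Then comes an O4-C9 distance of 1.38 Å at the path's product end. On the isobutyrate, the saddle point has a bond order of 1.32 for C5-O6 in the transition state.

For the proton, O4-H4 shows O4-H4 of length 1.01 Å at the reactant end of the path. The saddle point gives a bond order of 0.37 for O4-H4 in the transition state, next to an O4-H4 distance of 1.22 Å in the transition state. The forecast of 1.18 Å for O4-H4 turned out 0.04 Å too short. On the other side of H4, the board gets an H4-O6 distance of 0.98 Å at the end of the path. The transition state has a bond order of 0.45 for H4-O6 at the saddle point and an H4-O6 distance of 1.19 Å at the transition state. The forecast of 1.25 Å for H4-O6 came out 0.06 Å too long. Zero-point energy is left out of the electronic energies, while a hydrogen moves in this step. The path ends with the pyridine off the carbon, and a shallow adduct in between cannot be ruled out at the reference level.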